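Question: which bonds change in `O=[C:1]=[CH2:7].C[Si](C)(C)[C:5]#[CH:9]>>C[Si](C)(C)[C:5]1=[CH:9][C:1](=O)[CH2:7]1`, and how does this step stand in its class?

The step drawn here, read from left to right, is a [2+2] cycloaddition of a ketene with an alkyne to a cyclobutenone.

The bonds to make are C7-C5 and C1-C9; none breaks as drawn. C7-C1 drops to a single bond. C9-C5, drawn triple in the alkyne, is drawn double in the product. On the left stand two molecules. The ketene has a methylene end at C7, which carries two hydrogens, and a central carbon C1, which carries the oxygen by a double bond. The alkyne is terminal: C9 carries one hydrogen and C5 carries a trimethylsilyl group, three methyl groups on one silicon. On the right stands one molecule, with a four-membered ring that holds a ketone group.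

Both levels are run on one set of geometries, from B3LYP-D3(BJ)/def2-SVP; by reaction energy is meant the difference between the separate, relaxed molecules of the two sides; the comparison is of electronic energies in the gas phase. The reaction energy of this step is -34.6 kcal/mol at B3LYP-D3(BJ)/def2-SVP, -27.2 kcal/mol at B3LYP-D3(BJ)/def2-TZVP: a shift of +7.4 kcal/mol. In this class, with 76 steps counted, the shift has its median at +7.1 kcal/mol; +5.9 kcal/mol to +8.0 kcal/mol holds eight of ten; among those counted, this step lies inside that span. For a further step in this class, the class's rule gives its reaction energy at B3LYP-D3(BJ)/def2-TZVP as the one at B3LYP-D3(BJ)/def2-SVP plus 7.1 kcal/mol; the margin is 1.2 kcal/mol (how far the span above reaches from its median); the margin is on the shift between the two levels alone, not on how accurate either level is. For this step the rule yields -34.6 kcal/mol plus 7.1 kcal/mol, that is -27.5 kcal/mol, where B3LYP-D3(BJ)/def2-TZVP gives -27.2 kcal/mol, 0.3 kcal/mol away, inside the margin.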